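How high is the barrier for `n1c(n(c2ccccc12)C1CC[N:2]([C@H]2CCCC[C@H]2O)CC1)O.C([CH2:9][Cl:8])(=O)NC>>CNC(=O)[CH2:9][N@+:2]1([C@H]2CCCC[C@H]2O)CC[C@@H](n2c(O)nc3ccccc32)CC1.[Cl-:8]`, and what do the two changing bonds look like at the transition state?

On seeing these structures the forecaster reasoned that two neutral molecules would give a charge-separated pair. It thought that nothing would surround those charges, which should make the step intrinsically costly.

The step is an SN2 attack on an alkyl halide by a tertiary amine. Read off the drawings, N2-C9 forms and C9-Cl8 breaks.

Two effects should help. The amide carbonyl next to C9 should activate that carbon. The hydrogen on the amide nitrogen and the neighbouring hydroxyl group might also reach toward the departing chloride. That contact should ease the barrier compared with a simple alkyl chloride.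

Two others should hurt. The forecaster expected the lone pair of N2 to be partly shielded by the groups around it. Forming a quaternary centre there should cost energy as well. The forecaster judged that these costs and this help would balance out in one forecast figure for the free energy barrier.

The forecaster expected C9-Cl8 to be stretched strongly past its normal length. It expected N2-C9 to be fairly advanced and somewhat lengthened by the groups around N2.

Now let us see what the calculation has to say.

OrbMol v2 (a neural network potential) yielded both geometries and energies. For the energy, counting starts at the complex of both partners, with gas-phase free energy (298 K, 1 atm, low modes after Grimme), except where stated. The calculation puts this step at a barrier that comes to 33.8 kcal/mol. The blind guess of 24.0 kcal/mol for the barrier proved 9.8 kcal/mol too low. The barrier belongs to a single initial conformer.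

Next we can look inside the saddle point. Wiberg bond orders and charges are from GFN2-xTB. Which partner takes up charge, and which gives it up? The substrate has given up charge at the transition state, and the chloroacetamide has taken up charge at the transition state. How far have the two bonds changed? The saddle point shows N2-C9 with a bond order of 0.35 in the transition state and C9-Cl8 with a bond order of 0.50.

Now take the bond that breaks. The reactant has a C9-Cl8 separation of 1.79 Å in the path's first minimum, and the optimised saddle point has a C9-Cl8 separation of 2.31 Å at the saddle point. The guess of 2.42 Å for C9-Cl8 turned out 0.11 Å too long.

Last comes the bond that forms. The product has an N2-C9 length of 1.50 Å at the end of the path, and the saddle point has N2-C9 at 2.07 Å in the transition structure. The guess of 2.00 Å for N2-C9 lay 0.07 Å too short. The potential aims to copy ωB97M-V with def2-TZVPD.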